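Problem. The guanidine `CC/N=C(/N)N(C)O` falls apart into `CCN(C)O` and `N#CN`, written with labels as `C[N:7](O)/[C:6](N)=[N:8]\[CH2:2]C>>C[N:7](O)[CH2:2]C.N[C:6]#[N:8]`. How high is the barrier, and how long are C2-N7, C2-N8 and N7-C6 at the transition state? The RGD1 data set gives the saddle point and the energies: electronic energies at B3LYP-D3/TZVP in the gas phase, each side as the set optimised it, each molecule on its own. Ours, on the set's geometries, are the bond orders (Wiberg, IAO basis) and the IAO charges, at B3LYP-D3(BJ)/def2-SVP. The set assigned the saddle point to this reaction with a trained classifier, and it reports no path followed from it at a DFT level.

Solution. What has to be known at the start is which bonds change, and the drawn structures say that much. In the reactant the ethyl carbon C2 is bonded to N8, and N7 is bonded to C6. In the products C2 is bonded to N7, while C6 and N8 belong to the other molecule. So C2-N7 forms, C2-N8 breaks and N7-C6 breaks. The reacting atoms C2, N8, C6 and N7 make up a ring of four atoms at the transition state.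

How costly should such a ring be? The forecaster reasoned that a saturated carbon bonding to two nitrogen atoms at once would have poor orbital overlap, so it expected a high barrier. It thought that the nitrogen lone pairs and a strongly bonded cyanamide product would temper the cost. The forecaster judged the alkyl shift to be the hard part. For the geometry, it pictured C2 roughly between the two nitrogen atoms, so the breaking bond to N8 should be strongly stretched. It reasoned that the emerging triple bond would help the cleavage at N7, and that this bond should be elongated to a smaller degree.

What does the climb come out as? The calculation finds a barrier of 79.3 kcal/mol above the reactant. On the height: the blind forecast of 52.0 kcal/mol for the barrier lies 27.3 kcal/mol under the calculated value. What lies on the other side has to be asked as well. The balance of the step is a reaction energy that comes to 12.8 kcal/mol. The way back meets a reverse barrier of 66.5 kcal/mol above the separate products.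

Where do the ring atoms stand? The optimised saddle point has 2.11 Å for C2-N7 and 2.36 Å for C2-N8 and 1.52 Å for N7-C6 at the transition state. The forecast of 2.15 Å for C2-N8 is 0.21 Å shorter than the calculated value. As for the second breaking bond, the forecast of 1.85 Å for N7-C6 is 0.33 Å longer than the calculated value. How far has each breaking bond changed in bond order? C2-N8 stands at 63% of its change in bond order, and N7-C6 stands at 24% of its change in bond order.

In short: a barrier of 79.3 kcal/mol above the reactant at B3LYP-D3/TZVP; C2-N7 at 2.11 Å and C2-N8 at 2.36 Å and N7-C6 at 1.52 Å at the transition state.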